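The forecaster could see the structures and the bonds that change, and it could see no number from the calculation. You start from the same place, so look at the reaction: `C[C:6](C)=[S+:1][O-:3].COC[C:4](C(=O)OC)=[CH2:5]>>COC[C@@:4]1(C(=O)OC)[O:3][S:1][C:6](C)(C)[CH2:5]1`. As drawn, from left to right, this step is a 1,3-dipolar cycloaddition of a sulfine (a thiocarbonyl oxide) to an alkene. Partner A is `C[C:6](C)=[S+:1][O-:3]`, which bears S1, O3 and C6, and partner B is `[CH2:5]=[C:4](COC)C(=O)OC`, which bears C4 and C5.

What can you read off the drawing? Two new bonds must form, C6-C5 and O3-C4, so a ring of five atoms closes, holding S1, O3, C6, C5 and C4. C6 carries two methyl groups. C4 carries the ester group and the methoxymethyl group, and C5 is the methylene end of the alkene.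

What did the forecaster make of this? The forecaster reasoned that the ester group on C4 would make C5 the electron-poor end of the alkene. It reasoned that the two methyl groups would make C6 the electron-rich end of the dipole. It expected C6 to attack C5 at the start of the step. The forecaster expected O3 to close onto C4 late, and that would leave the carbon-oxygen distance noticeably longer at the saddle point. How high should the barrier be? The forecaster reasoned that the groups on C6 and C4 would raise the cost. And the look of the transition state? The forecaster concluded that a well-formed carbon-carbon bond and a long carbon-oxygen bond would make it central.

Now the calculation, and first the carbon-carbon contact. The ring closes at a C6-C5 distance of 1.55 Å at the product end of the path, and the optimised saddle point has a C6-C5 distance of 2.04 Å at the transition state. The forecast of 2.15 Å for C6-C5 was 0.11 Å too long, which counts as a hit.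

And on the oxygen side? The path carries you to an O3-C4 distance of 1.43 Å at the product end of the path, and the saddle point has an O3-C4 distance of 2.39 Å at the transition state. The forecast of 2.40 Å for O3-C4 was 0.01 Å too long, which counts as a hit.

How far have these bonds come? To answer that you need a measure of bonding, and the charges are IAO charges and the bond orders are of Wiberg's kind, in the IAO basis, at B3LYP-D3(BJ)/def2-SVP. At the saddle point you read a bond order of 0.49 for C6-C5 at the transition state and a bond order of 0.20 for O3-C4. Neighbouring ring bonds show a bond order of 1.20 for C6-S1, a bond order of 1.42 for C5-C4 and a bond order of 1.18 for S1-O3. C6-C5 has covered 50% of the way to its product bond order, and O3-C4 has covered 21% of the way to its product bond order. On average the two forming bonds stand at 35% of their change in bond order. The blind forecast that the transition state would be central does not hold: the saddle point is early.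

What does the step cost? Barriers are counted from the complex of the two partners; unless something else is named they are given in electronic energy with zero-point energy, in the gas phase, at ωB97M-V/def2-TZVP//B3LYP-D3(BJ)/def2-SVP. Start with the two partners taken apart at the saddle point. Partner A needs 20.1 kcal/mol of electronic energy to distort partner A into its transition-state shape at B3LYP-D3(BJ)/def2-SVP in the gas phase. Partner B needs 9.7 kcal/mol of electronic energy to distort partner B into its transition-state shape at B3LYP-D3(BJ)/def2-SVP in the gas phase. Against these stands an electronic interaction energy of -24.7 kcal/mol between the two distorted partners at the transition state at B3LYP-D3(BJ)/def2-SVP in the gas phase. The 20.1 kcal/mol of electronic energy to distort partner A, the 9.7 kcal/mol of electronic energy to distort partner B and the electronic interaction energy of -24.7 kcal/mol between them add up to the barrier of 5.1 kcal/mol in electronic energy above the separated molecules at B3LYP-D3(BJ)/def2-SVP in the gas phase.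

Where does the path finish? Between its two ends you have a reaction energy of -20.4 kcal/mol in electronic energy with zero-point energy between the minima at the two ends of the path at ωB97M-V/def2-TZVP//B3LYP-D3(BJ)/def2-SVP in the gas phase.

And the height of the saddle point on the convention you just met? The calculation gives a barrier of 24.1 kcal/mol in electronic energy with zero-point energy above the complex of the two partners at ωB97M-V/def2-TZVP//B3LYP-D3(BJ)/def2-SVP in the gas phase. The blind forecast of 19.0 kcal/mol for the barrier in electronic energy with zero-point energy above the complex of the two partners at ωB97M-V/def2-TZVP//B3LYP-D3(BJ)/def2-SVP in the gas phase was 5.1 kcal/mol too low.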